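Look at the chain in `C[NH:4][NH:9][NH:8][CH:5]=O` before you think about any energy. Three nitrogens stand in a row: N4, N9 and N8. N4 carries a methyl group, N8 carries the formyl carbon C5, and N9 sits between them with nothing but its hydrogen. The products are `C[NH:4][CH:5]=O` and `[H]/[N:8]=[N:9]/[H]`. What has to happen? N4-C5 forms, N8-C5 breaks, N9-N4 breaks, and N8-N9 rises to a double bond. The formyl group moves from one end of the nitrogen chain to the other, and the two nitrogens left over depart as a molecule of their own. The reacting atoms N4, N9, N8 and C5 make a ring of four atoms at the transition state.

What would you expect from the structures alone? A forecaster who saw no number reasoned that N4 should attack the carbonyl carbon with its lone pair. It reasoned that the methyl group would make N4 a stronger nucleophile. The forecaster expected the new bond to be made ahead of the loss of the bond from C5 to the leaving nitrogen, so that the path would run in two stages through one saddle point. The forecaster judged that the four-membered arrangement would give poor overlap and that the formyl carbon would be deactivated by its neighbouring nitrogen, but it thought that the stable products would pull the barrier down. It expected the transition state to be central, since bond making and bond breaking would balance there.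

Now walk the path. Two conventions come with us: barriers are counted from the minimum at the reactant end of the path; unless something else is named they are given in electronic energy, in the gas phase, at B3LYP-D3(BJ)/def2-SVP, and the bond orders are of Wiberg's kind, in the IAO basis.

Stop on the way up and look at the distance from N4 to C5 and at the two bonds that are to go: 24% into the stretch of the path in which the bonds change, the electronic energy at B3LYP-D3(BJ)/def2-SVP in the gas phase stands at 40.1 kcal/mol above the minimum at the reactant end of the path; N4-C5 is 2.05 Å long (bond order 0.24), N8-C5 is 1.47 Å long (0.95), N9-N4 is 1.62 Å long (0.91).

Where is the top? On its place along the path, the transition state lies at 49% of the stretch of the path in which the bonds change. The climb to it comes out as a 59.9 kcal/mol barrier in electronic energy above the minimum at the reactant end of the path at B3LYP-D3(BJ)/def2-SVP in the gas phase. With the second functional on the same geometries you get a 63.3 kcal/mol barrier in electronic energy above the minimum at the reactant end of the path at ωB97M-V/def2-TZVP//B3LYP-D3(BJ)/def2-SVP in the gas phase. As for the height, the blind forecast of 36.0 kcal/mol for the barrier in electronic energy above the minimum at the reactant end of the path at B3LYP-D3(BJ)/def2-SVP in the gas phase lies 23.9 kcal/mol under the calculated value. The blind forecast that the transition state would be central holds: judged by how far the bond changes have come, the transition state is central.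

Next, cross the top and look at the same three bonds on the product side: 74% into the stretch of the path in which the bonds change, the electronic energy at B3LYP-D3(BJ)/def2-SVP in the gas phase stands at 39.6 kcal/mol above the minimum at the reactant end of the path; N4-C5 is 1.49 Å long (bond order 0.96), N8-C5 is 1.95 Å long (0.29), N9-N4 is 2.36 Å long (0.04).

How many stages does the path have? Regarding its shape, the blind forecast that the path would run in two stages does not hold: the path runs in one stage. And the sequence of the bonds at C5? The forecast that N4-C5 would change before N8-C5 along the path stays open: the calculation does not settle it.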